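Which groups sit on the reacting atoms? In `COC(=O)[c:8]1c(=O)o[cH:4][cH:5][cH:9]1` C8 carries the ester group and is joined to the ring carbonyl carbon, while C4 stands next to the ring oxygen. C9 and C5 lie between these two ends. The partner `C1[CH:2]=[CH:1]1` is a three-membered ring with its double bond at C2-C1.

Which bonds must change? C8-C2 forms and C4-C1 forms. C9-C5 rises to a double bond, and C8-C9, C4-C5 and C2-C1 drop to single bonds. The product `COC(=O)[C@@:8]12C(=O)O[C@@H:4]([CH:5]=[CH:9]1)[C@H:1]1C[C@@H:2]21` keeps the three-membered ring and holds the lactone as a bridge.

What would one expect for the climb? The forecaster reasoned that the ester group and the lactone carbonyl pull density from one end of the diene while the ring oxygen would feed the other end. It reasoned that this polarization and a reactive three-membered alkene should ease the approach. Against this, the forecaster thought that the ring would give up some stabilization of its own and that the quaternary C8 should cost energy.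

What would one expect for the reaction energy? The forecaster expected a negative value, since two new single bonds should arise and the small ring should relax on giving up its double bond.

How are the energies counted? The convention comes once: unless something else is named, an energy here is an electronic energy at ωB97M-V/def2-TZVP on geometries from B3LYP-D3(BJ)/def2-SVP in the gas phase, and a barrier is counted from the separated molecules.

How high is the saddle point? The calculation gives a barrier of 8.4 kcal/mol in electronic energy above the separated molecules at ωB97M-V/def2-TZVP//B3LYP-D3(BJ)/def2-SVP in the gas phase. On the barrier: the blind forecast of 14.0 kcal/mol for the barrier in electronic energy above the separated molecules at ωB97M-V/def2-TZVP//B3LYP-D3(BJ)/def2-SVP in the gas phase came out 5.6 kcal/mol too high.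

Where does the product lie? The calculation gives a reaction energy of -55.8 kcal/mol in electronic energy between the separate, relaxed molecules of the two sides at ωB97M-V/def2-TZVP//B3LYP-D3(BJ)/def2-SVP in the gas phase. On this quantity: the blind forecast of -36.0 kcal/mol for the reaction energy in electronic energy between the separate, relaxed molecules of the two sides at ωB97M-V/def2-TZVP//B3LYP-D3(BJ)/def2-SVP in the gas phase came out 19.8 kcal/mol too high.

What do other levels give on the same geometry? According to the calculation, the same saddle point gives a barrier in electronic energy above the separated molecules in the gas phase of 4.7 kcal/mol at B3LYP-D3(BJ)/def2-SVP, 8.3 kcal/mol at M06-2X/def2-TZVP, 2.4 kcal/mol at PBE0-D3(BJ)/def2-SVP, 9.7 kcal/mol at ωB97X-D/6-311+G(d,p) and 8.4 kcal/mol at ωB97M-V/def2-TZVP.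

How does each stand against the geometry's own level? In the calculation, going from B3LYP-D3(BJ)/def2-SVP to PBE0-D3(BJ)/def2-SVP//B3LYP-D3(BJ)/def2-SVP, in electronic energy in the gas phase, lowers the barrier by 2.3 kcal/mol. By the same count, going from B3LYP-D3(BJ)/def2-SVP to M06-2X/def2-TZVP//B3LYP-D3(BJ)/def2-SVP, in electronic energy in the gas phase, raises the barrier by 3.7 kcal/mol. Finally, going from B3LYP-D3(BJ)/def2-SVP to ωB97X-D/6-311+G(d,p)//B3LYP-D3(BJ)/def2-SVP, in electronic energy in the gas phase, raises the barrier by 5.0 kcal/mol.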